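We draw the step on the board, left to right: `COc1cccc([C:4]#[N+:8][N-:3]/[CH:5]=[N:7]/C)c1>>COc1cccc(-[c:4]2[n:7](C)[cH:5][n:3][n:8]2)c1`. On the left, C4 carries the benzene ring with its methoxy group, and a triple bond ties C4 to N8. N8 bears the formal plus charge and its neighbour N3 the formal minus charge. N3 is joined to C5, which carries one hydrogen, and C5 is double-bonded to N7, which carries the methyl group.

As drawn, from left to right, this step is a ring closure of an N-imidoyl nitrile imine to a 4H-1,2,4-triazole.

On the right, C4 is joined to N7, so a ring closes, and the methyl group stays on N7. The new bond is C4-N7. N3-C5 rises to a double bond, and C5-N7 drops to a single bond. C4-N8, drawn triple on the left, is a ring bond on the right.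

So we have two open questions. How high is the barrier to this ring closure, and what reaction energy goes with it? And what does each level on our board give for those two quantities?

The saddle point and the minima on both sides are optimised at B3LYP-D3(BJ)/def2-SVP, and every other level on the board is a single point on those geometries. We fix the convention now: here the level is B3LYP-D3(BJ)/def2-SVP in the gas phase, energies are told in electronic energy and a barrier is measured from the reactant at its lowest located minimum, save where something else is named.

We begin with a barrier of 6.1 kcal/mol above the reactant at its lowest located minimum, in electronic energy at B3LYP-D3(BJ)/def2-SVP in the gas phase. Beside it we write a reaction energy that comes to -52.1 kcal/mol between the reactant and the product, each at its lowest located minimum, in electronic energy at B3LYP-D3(BJ)/def2-SVP in the gas phase.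

Now for B3LYP/def2-SVP, on the same structures. This single point yields a barrier of 7.9 kcal/mol above the reactant at its lowest located minimum, in electronic energy at B3LYP/def2-SVP//B3LYP-D3(BJ)/def2-SVP in the gas phase. The step as a whole comes out with a reaction energy that comes to -49.2 kcal/mol between the reactant and the product, each at its lowest located minimum, in electronic energy at B3LYP/def2-SVP//B3LYP-D3(BJ)/def2-SVP in the gas phase. Set against B3LYP-D3(BJ)/def2-SVP, B3LYP/def2-SVP//B3LYP-D3(BJ)/def2-SVP raises the barrier, counted from the reactant at its lowest located minimum, by 1.8 kcal/mol; both barriers are in electronic energy in the gas phase.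

What about B3LYP/6-31G(d)? Here we find a barrier of 6.6 kcal/mol above the reactant at its lowest located minimum, in electronic energy at B3LYP/6-31G(d)//B3LYP-D3(BJ)/def2-SVP in the gas phase. The second entry in this column is a reaction energy that comes to -50.7 kcal/mol between the reactant and the product, each at its lowest located minimum, in electronic energy at B3LYP/6-31G(d)//B3LYP-D3(BJ)/def2-SVP in the gas phase. Set against B3LYP-D3(BJ)/def2-SVP, B3LYP/6-31G(d)//B3LYP-D3(BJ)/def2-SVP moves the barrier, counted from the reactant at its lowest located minimum, by 0.5 kcal/mol: the two values count as about the same; both barriers are in electronic energy in the gas phase.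

We turn to another name on the board, M06-2X/6-311+G(d,p). The calculation arrives at a barrier of 6.6 kcal/mol above the reactant at its lowest located minimum, in electronic energy at M06-2X/6-311+G(d,p)//B3LYP-D3(BJ)/def2-SVP in the gas phase. Under it goes a reaction energy that comes to -58.2 kcal/mol between the reactant and the product, each at its lowest located minimum, in electronic energy at M06-2X/6-311+G(d,p)//B3LYP-D3(BJ)/def2-SVP in the gas phase. Set against B3LYP-D3(BJ)/def2-SVP, M06-2X/6-311+G(d,p)//B3LYP-D3(BJ)/def2-SVP moves the barrier, counted from the reactant at its lowest located minimum, by 0.5 kcal/mol: the two values count as about the same; both barriers are in electronic energy in the gas phase.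

One column remains, ωB97X-D/def2-TZVP. Its single point yields a barrier of 6.0 kcal/mol above the reactant at its lowest located minimum, in electronic energy at ωB97X-D/def2-TZVP//B3LYP-D3(BJ)/def2-SVP in the gas phase. For the whole step we note a reaction energy that comes to -58.3 kcal/mol between the reactant and the product, each at its lowest located minimum, in electronic energy at ωB97X-D/def2-TZVP//B3LYP-D3(BJ)/def2-SVP in the gas phase. Set against B3LYP-D3(BJ)/def2-SVP, ωB97X-D/def2-TZVP//B3LYP-D3(BJ)/def2-SVP moves the barrier, counted from the reactant at its lowest located minimum, by 0.1 kcal/mol: the two values count as about the same; both barriers are in electronic energy in the gas phase.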